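Student: When a paper quotes a barrier for this rearrangement, how firmly is that number tied to the level behind it?

Tutor: Let us start from the molecule, `CC(C)[C@@H:8]([CH:7]=[CH2:3])[O:4][C:6](C)=[CH2:9]`. C8 carries an isopropyl group, the ether oxygen O4 and the vinyl group made of C7 and C3. On the other side of O4 sits C6, which bears a methyl group and the methylene end C9. Follow the chain C3, C7, C8, O4, C6, C9 and you see six atoms with a double bond at each end. To reach `CC(C)/[CH:8]=[CH:7]\[CH2:3][CH2:9][C:6](C)=[O:4]`, C9-C3 forms and O4-C8 breaks. Along with that, C6-O4 rises to a double bond, giving the ketone, and C8-C7 rises to a double bond, giving the new alkene next to the isopropyl group. C9-C6 drops to a single bond, and C7-C3 drops to a single bond. One bond forms and one bond breaks, all in the same step. At the saddle point the reacting atoms form a ring of six atoms, and the optimised structure has it as a boat.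

How high is the climb to that saddle point, and what does the step give back? For the numbers, energies are given in electronic energy at B3LYP-D3(BJ)/def2-SVP in the gas phase, unless something else is named, and a barrier is counted from the reactant at its lowest located minimum. The optimisation leads to a barrier in electronic energy above the reactant at its lowest located minimum at B3LYP-D3(BJ)/def2-SVP in the gas phase that comes to 29.0 kcal/mol. For the two sides of the step it comes with a reaction energy of -17.9 kcal/mol in electronic energy between the separate, relaxed molecules of the two sides at B3LYP-D3(BJ)/def2-SVP in the gas phase.

What do other levels say on the geometries already found? Take the two remaining levels one basis set after the other. The single points yield a barrier in electronic energy above the reactant at its lowest located minimum at M06-2X/6-311+G(d,p)//B3LYP-D3(BJ)/def2-SVP in the gas phase that comes to 35.7 kcal/mol. Set against the starting value, going from B3LYP-D3(BJ)/def2-SVP to M06-2X/6-311+G(d,p)//B3LYP-D3(BJ)/def2-SVP, in electronic energy in the gas phase, raises the barrier, counted from the reactant at its lowest located minimum, by 6.7 kcal/mol. Beside it stands a reaction energy of -16.9 kcal/mol in electronic energy between the separate, relaxed molecules of the two sides at M06-2X/6-311+G(d,p)//B3LYP-D3(BJ)/def2-SVP in the gas phase.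

Now the other basis set, where we find a barrier in electronic energy above the reactant at its lowest located minimum at M06-2X/def2-TZVP//B3LYP-D3(BJ)/def2-SVP in the gas phase that comes to 36.6 kcal/mol. The two sides are separated by a reaction energy of -16.0 kcal/mol in electronic energy between the separate, relaxed molecules of the two sides at M06-2X/def2-TZVP//B3LYP-D3(BJ)/def2-SVP in the gas phase. As for the shift, going from B3LYP-D3(BJ)/def2-SVP to M06-2X/def2-TZVP//B3LYP-D3(BJ)/def2-SVP, in electronic energy in the gas phase, raises the barrier, counted from the reactant at its lowest located minimum, by 7.6 kcal/mol.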